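The forecaster saw the structures and the bonds that change. It saw no number from the calculation: no energy, no length, no bond order. I start from the same place. Here is the reaction as drawn: `COC(=O)C[N+:9](=[CH2:3])[O-:6].c1coc([C:1]#[CH:4])n1>>COC(=O)C[N:9]1[CH2:3][C:1](c2ncco2)=[CH:4][O:6]1`.

The step drawn here, read from left to right, is a 1,3-dipolar cycloaddition of a nitrone to an alkyne. Partner A is `[CH2:3]=[N+:9]([O-:6])CC(=O)OC`, which bears C3, O6 and N9, and partner B is `[CH:4]#[C:1]c1ncco1`, which bears C1 and C4.

I read the drawing. Partner A has a methylene between N9 and the ester group. C3 is the open end, double-bonded to N9. O6 carries the negative formal charge and N9 the positive one. Partner B has the oxazole ring on C1, and C4 is the terminal alkyne carbon. Two bonds form: C3-C1 and O6-C4. C3-N9 drops to a single bond. C1-C4 is drawn triple on the left and double on the right. The product ring has five atoms: N9, C3, C1, C4 and O6. The oxazole ring stays on C1, and the ester arm stays on N9.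

Now the forecaster's line of thought. The forecaster reasoned that the oxazole ring would polarise the triple bond. It expected the larger coefficient of the empty orbital on C4. The forecaster thought that C3 would prefer to bond to C4, mistaking C3 for the nucleophilic end, which in a nitrone is the oxygen. On that mistaken premise, it judged the pairing of C3 with C1 to be an electronic mismatch. That supposed mismatch, it thought, should raise the barrier over a well-matched addition. The forecaster guessed a height for that barrier, counted from the complex. It reasoned that the carbon-carbon bond would normally run ahead of the carbon-oxygen bond. It thought that the load at C1 would partly cancel that tendency. It expected both forming bonds at close to one length, with C3-C1 slightly the shorter. It concluded that the saddle point would be central.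

Now I turn to the calculation, one item at a time. I begin at the saddle point. The calculation locates one with a single imaginary frequency of 387i cm-1. The path runs in one stage, and along the path C3-C1 and O6-C4 change together. Of the stretching of the two forming bonds in the imaginary mode, C3-C1 makes up 59%.

Lengths now. I start with C3-C1. The closed ring has C3-C1 measuring 1.52 Å at the product end of the path, and the saddle point has C3-C1 measuring 2.29 Å at the transition state. The forecast of 2.20 Å for C3-C1 came out 0.09 Å too short, which counts as a hit.

The other forming bond is next. The ring has O6-C4 measuring 1.35 Å at the product end of the path, and the saddle point has O6-C4 measuring 2.06 Å at the transition state. The forecast of 2.28 Å for O6-C4 came out 0.22 Å too long.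

How far have the bonds come? The charges are IAO charges and the bond orders are of Wiberg's kind, in the IAO basis, at B3LYP-D3(BJ)/def2-SVP. The saddle point has a bond order of 0.29 for C3-C1 at the transition state and a bond order of 0.34 for O6-C4. Inside the partners I read a bond order of 1.44 for C3-N9, a bond order of 2.42 for C1-C4 and a bond order of 1.22 for N9-O6. C3-C1 has covered 28% of the way to its product bond order, and O6-C4 has covered 30% of the way to its product bond order. The two forming bonds have made 29% of their change in bond order on average. O6-C4 and C3-C1 are about equally far along at the transition state. The blind forecast that the transition state would be central does not hold: the saddle point is early.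

Last, the energies. What follows is electronic energy at B3LYP-D3(BJ)/def2-TZVP on geometries from B3LYP-D3(BJ)/def2-SVP in the gas phase, with each barrier counted from the complex of the two partners, wherever nothing else is named. I take the cost of bending the partners. The electronic distortion energy of partner B at B3LYP-D3(BJ)/def2-SVP in the gas phase, 9.9 kcal/mol, is smaller than that of partner A, 12.2 kcal/mol. Against that distortion stands an electronic interaction energy of -20.8 kcal/mol between the two distorted partners at the transition state at B3LYP-D3(BJ)/def2-SVP in the gas phase. The whole step comes to a reaction energy of -44.3 kcal/mol between the minima at the two ends of the path, in electronic energy at B3LYP-D3(BJ)/def2-TZVP//B3LYP-D3(BJ)/def2-SVP in the gas phase. The climb comes out as a 14.2 kcal/mol barrier above the complex of the two partners, in electronic energy at B3LYP-D3(BJ)/def2-TZVP//B3LYP-D3(BJ)/def2-SVP in the gas phase. The blind forecast of 21.0 kcal/mol for the barrier in electronic energy above the complex of the two partners at B3LYP-D3(BJ)/def2-TZVP//B3LYP-D3(BJ)/def2-SVP in the gas phase came out 6.8 kcal/mol too high.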